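The question is what barrier this step has in two kinds of calculation on one set of geometries, where it stands among the steps of its class, and what to allow for on a next step of that class.

Reading `C[NH:5][CH2:9]C.CC(C)(O)[CH:1]=[O:4]>>CC(C)(O)[CH:1]([O:4][CH2:9]C)[NH:5]C` as drawn, the reacting carbon C1 is the carbonyl carbon of the aldehyde `CC(C)(O)[CH:1]=[O:4]`: it carries one hydrogen and the double bond to O4, and next to it stands a carbon with two methyl groups and a hydroxyl group. The partner is the secondary amine `C[CH2:9][NH:5]C`, in which N5 carries one hydrogen, a methyl group and an ethyl group. C9 is the methylene carbon of that ethyl group, bonded to N5 and to the methyl end of the ethyl group. A class means here the same pattern of bonds that form, break or change their order, between the same elements; its members are steps of two public data sets, computed anew.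

Both molecules are neutral as drawn, and neither holds a ring. Four bonds change among the atoms C1, O4, N5 and C9: two form, one breaks, and one changes its order. The C1-N5 bond forms, joining the amine nitrogen to the carbonyl carbon. The C9-N5 bond breaks and the O4-C9 bond forms, which carries the ethyl group from nitrogen to oxygen. The C1-O4 bond drops to a single bond. At the saddle point the reacting atoms form a ring of four atoms: C1, N5, C9 and O4. What is new in the product `C[CH2:9][O:4][CH:1]([NH:5]C)C(C)(C)O` is this: C1 now bears O4 and N5 on one carbon, beside its hydrogen and the carbon with the hydroxyl group; O4 is an ether oxygen bearing the ethyl group; and N5 keeps its hydrogen and its methyl group.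

Both barriers are electronic energies in the gas phase, counted from the separated molecules, on geometries from B3LYP-D3(BJ)/def2-SVP. At M06-2X/def2-TZVP this step's barrier is 60.2 kcal/mol, at ωB97M-V/def2-TZVP 58.7 kcal/mol: a move by -1.5 kcal/mol. The 121 steps of its class computed alike show -1.0 kcal/mol in the median for that change, eight of ten between -2.4 kcal/mol and -0.1 kcal/mol: this step lies inside that span. The barrier at M06-2X/def2-TZVP with the class's median added came within 1.4 kcal/mol of the barrier at ωB97M-V/def2-TZVP in eight of ten or more of these steps: allow for as much on a next step of the class. For this step too the sum came within the allowance: 59.2 kcal/mol, 0.5 kcal/mol from its barrier at ωB97M-V/def2-TZVP; without the median added the miss is 1.5 kcal/mol; this step is one of the 121 steps counted.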